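What has to be known about `C[C:6](=O)[C:5](=O)[C:7](C=O)=[CH2:1]>>C[C:6](=O)[CH2:1][C:7](C=O)=[C:5]=O`? The forecaster thought of an acetyl group migrating across a three-carbon array. The drawing settles which bonds are involved. In the reactant C6 is bonded to C5, and C1 is the methylene end of a double bond to C7, which also bears the formyl group. In the product C6 stands on C1, and C5 has become the central carbon of a ketene. Thus C6-C1 forms and C5-C6 breaks, while C5-C7 rises to a double bond and C7-C1 drops to a single bond.

What has to be known next is the height of the barrier, and the drawing cannot give it. The forecaster reasoned that a lone pair on the acetyl oxygen would ease the migration. It argued that an acyl shift should need less energy than a plain alkyl shift. It expected a cost as well: a bond between two carbonyl carbons would have to break, and it mistook this for a strong bond, though such a bond is weaker than an ordinary C-C single bond. The forecaster judged that the ketene would lie above the diketone it replaces. It concluded that these costs would outweigh the help.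

The next thing to ask about is the look of the saddle point. The forecaster pictured C6 bridging the array roughly midway between C1 and C5. A product above the reactant should pull the transition state toward the product side, and a bridged migration should stay inherently symmetric. The two partial bonds should then have like lengths, and C5-C6 should be slightly the shorter. The forecaster concluded that the position would be central.

Now the calculation, and first its terms: unless something else is named, an energy here is an electronic energy at ωB97M-V/def2-TZVP on geometries from B3LYP-D3(BJ)/def2-SVP in the gas phase, and a barrier is counted from the minimum at the reactant end of the path. How many stages does the path pass through? The path runs in one stage. How high is the saddle point above the start? The barrier in electronic energy above the minimum at the reactant end of the path in the gas phase, always with the saddle point and the minima on both sides as optimised at B3LYP-D3(BJ)/def2-SVP, comes to 72.2 kcal/mol at B3LYP-D3(BJ)/def2-SVP, 75.1 kcal/mol at M06-2X/def2-TZVP and 76.0 kcal/mol at ωB97M-V/def2-TZVP. The blind forecast of 36.0 kcal/mol for the barrier in electronic energy above the minimum at the reactant end of the path at ωB97M-V/def2-TZVP//B3LYP-D3(BJ)/def2-SVP in the gas phase came out 40.0 kcal/mol too low.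

The distances come next, each partial bond on its own. For the bond that forms, the calculation has a C6-C1 distance of 1.51 Å at the product end of the path and a C6-C1 distance of 2.05 Å at the transition state. The forecast of 2.20 Å for C6-C1 came out 0.15 Å too long, which counts as a hit. For the bond that breaks, the path has a C5-C6 distance of 1.56 Å at the reactant end of the path and a C5-C6 distance of 1.90 Å at the transition state. The forecast of 2.05 Å for C5-C6 came out 0.15 Å too long, which counts as a hit. Side by side, C5-C6 at the transition state, 1.90 Å, is shorter than C6-C1, 2.05 Å.

Lengths are one measure, and a second is needed: by bond order is meant the Wiberg bond order in the IAO basis, by charge the IAO charge, at B3LYP-D3(BJ)/def2-SVP. What do the partial bonds carry at the saddle point? The optimised structure has a C6-C1 bond order of 0.44 at the transition state and a C5-C6 bond order of 0.44. The array around C7 has a C5-C7 bond order of 1.15 and a C7-C1 bond order of 1.27. Has charge shifted on the way up? For C1 the path has a charge of -0.17 e on C1 at the reactant end of the path and a charge of -0.36 e on C1 at the transition state. For C6 it has a charge of 0.35 e on C6 at the reactant end of the path and a charge of 0.35 e on C6 at the transition state. How far along is each bond? C6-C1 has made 44% of its change in bond order, and C5-C6 has made 51% of its change in bond order. The two forming and breaking bonds have made 48% of their change in bond order on average, alongside a synchronicity of 0.92 at the transition state. That leaves the place of the saddle point on the path. The blind forecast that the transition state would be central holds: this is a central transition state.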